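Every atom keeps its bonded partners across this step, and start and end are drawn alike. A neural network potential, OrbMol v2, supplied both geometries and energies. Here are the two amides I have been looking at. The first is `C(#Cc1cc[c:1]([C:5](=[O:2])[N:6]2[CH2:3]CSC[CH2:4]2)cn1)c1ccccc1`, case A, a pyridine carrying a phenylethynyl arm, with ring carbon C1 bonded to the carbonyl carbon C5 and N6 sitting in a thiomorpholine ring. The second is `C[C@@H]1O[C@H](C)[CH2:11][N:8]([C:9](=[O:10])[c:12]2nsc3cc(Nc4n[nH]c5cccnc45)ccc32)[CH2:7]1`, case B, where the carbonyl carbon C9 is bonded to C12 of a benzisothiazole, which bears an amino link to a pyrazolopyridine, and N8 sits in a morpholine ring with a methyl group on each carbon beside the ring oxygen.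

At the moving part the pair look alike: a carbonyl carbon is flanked by an aromatic ring carbon and a ring nitrogen, and that nitrogen has a methylene carbon on each side, C3 and C4 in case A, C7 and C11 in case B. In each the step is a rotation about the carbon-nitrogen bond of a tertiary amide. The difference there lies in the aromatic partner: C1 has carbon neighbours in its ring, whereas C12 is bonded to a ring nitrogen. The molecules differ in more than the groups next to the axis. Away from the amide, one ring holds sulfur and the other holds oxygen and methyl groups.

Take the thiomorpholine amide first, with the carbonyl oxygen as your landmark. C3 and C4 of case A trade places: C3 is on the side of O2 before the turn, C4 after the turn. C3 and C4 of case A are alike in the drawing, so any gap between the ends comes from the shape of the rest. C5-N6 of case A reads 1.43 Å at the saddle point, against 1.37 Å before the turn and 1.37 Å after the turn. C5-C1 of case A turns as well on the way. Barriers are measured from the starting minimum and given as gas-phase electronic energy. The calculation gives a barrier of 13.5 kcal/mol for case A. One starting conformer of each molecule was followed. End minus start of case A is 0.0 kcal/mol, too little to call one the lower. The potential was trained to reproduce ωB97M-V/def2-TZVPD.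

Now walk through the morpholine amide the same way, beginning with the ring methylene carbons. C7 and C11 of case B trade places: C7 is on the side of O10 before the turn, C11 after the turn. At the saddle point the dihedral angle O10-C9-N8-C7 of case B comes to -64°; it is about 10° before the turn and about 175° after the turn. The torsion O10-C9-N8-C11 of case B reads 64° at the saddle point, against about -175° before the turn and about -10° after the turn. At the saddle point C7 and C11 of case B straddle the carbonyl plane and lean toward O10. Next, look at the amide bond and the nitrogen. C9-N8 of case B moves from 1.35 Å through 1.43 Å at the saddle point to 1.35 Å. The total of the bond angles around N8 of case B is 360° before the turn, about 340° at the saddle point and 360° after the turn. Then check the carbonyl and its bond to the aromatic ring. Before the turn C9-O10 of case B is 1.22 Å, at the saddle point 1.20 Å, after the turn 1.22 Å. C9-C12 of case B is 1.50 Å at all three points. A turn about C9-C12 of case B comes with the motion. The energy profile has a saddle point 20.0 kcal/mol above the start for case B. One saddle point was located for each molecule, and no further one was sought. The end of case B lies at 0.0 kcal/mol against the start, which counts as level. The barrier of case B is 6.5 kcal/mol higher than that of case A.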